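`C/[C:4](N)=[C:5](N)\[C:9](C)=[C:7](/C)O`

The bonds to be made and unmade are C7-C4, C5-C4, C5-C9 and C7-C9, and the reaction as drawn is `C/[C:4](N)=[C:5](N)\[C:9](C)=[C:7](/C)O>>C[C:4]1(N)[C:5](N)=[C:9](C)[C:7]1(C)O`. The steps classed with this one are steps that start from one molecule, taken from a public data set and computed anew; they share one pattern of bonds with it: a carbon-carbon bond forms, a carbon-carbon single bond becomes a double bond and two carbon-carbon double bonds become single bonds. The sorting looks at the changing bonds and at which of them share an atom, at nothing beyond in the molecule; the members hold up to 10 non-hydrogen atoms.

The reactant is a neutral open-chain diene with ten non-hydrogen atoms: four backbone carbons, three methyl carbons, two nitrogens and one oxygen. Its backbone runs C4, C5, C9, C7, with C5-C4 and C7-C9 drawn as double bonds and C5-C9 as the single bond between them. No hydrogen sits on any of these four carbons. The chain ends are C4 and C7: each bears a methyl group, and beside it C4 has an amino group and C7 a hydroxyl group. The inner carbons bear one group each, an amino group on C5 and a methyl group on C9. All three heteroatom groups stand on double-bonded carbons.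

In the step the two chain ends bond to each other: C7-C4 forms. C5-C4 drops to a single bond, C7-C9 drops to a single bond, and C5-C9 rises to a double bond. The product is an isomer of the reactant, a cyclobutene: a ring of four carbons closed by C7-C4, with C5-C9 as its double bond. The amino group on C4 and the hydroxyl group on C7 now stand on saturated ring carbons, each of which also bears its methyl group. The amino group on C5 and the methyl group on C9 stand on the ring double bond.

Both barriers are electronic energies in the gas phase, counted from the minimum at the reactant end of the path, on geometries from B3LYP-D3(BJ)/def2-SVP. At B3LYP-D3(BJ)/def2-SVP this step's barrier is 30.7 kcal/mol, at ωB97M-V/def2-TZVP 33.2 kcal/mol: a move by +2.5 kcal/mol. In its class, 388 steps computed alike, the same change comes to +1.2 kcal/mol in the median and to between -0.1 kcal/mol and +2.5 kcal/mol in eight of ten: this step lies at the upper edge of that span. The class's median move, +1.2 kcal/mol, is smaller than the allowance, so it is the allowance that counts; for a next step computed alike expect the barrier at ωB97M-V/def2-TZVP within 1.3 kcal/mol of its barrier at B3LYP-D3(BJ)/def2-SVP plus the class's median: the sum lay that near in eight of ten or more of the steps counted. Left as it stands, this step's 30.7 kcal/mol at B3LYP-D3(BJ)/def2-SVP lies 2.5 kcal/mol from its barrier at ωB97M-V/def2-TZVP; with the median added the sum reads 31.9 kcal/mol and misses by 1.3 kcal/mol: within the allowance. This step is itself among the 388 steps counted.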